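In the substrate `n1c(Cc2ccc(NC(=O)C)cc2)noc1CCC(Nc1cccc([C:4]#[CH:6])c1)=O`, C4 is the inner alkyne carbon and is bonded to an aryl ring that has an amide nitrogen in the meta position. C6 is the terminal alkyne carbon and carries one hydrogen. In the cyclohexyl azide `C1CCCCC1[N:7]=[N+:9]=[N-:1]`, N7 is bonded to the cyclohexyl ring, N9 is the central nitrogen and N1 is the terminal one.

Which bonds have to form? The step as drawn is `c1ccc([C:4]#[CH:6])cc1NC(=O)CCc1nc(no1)Cc1ccc(NC(=O)C)cc1.C1(CCCCC1)[N:7]=[N+:9]=[N-:1]>>C1CCC([n:7]2[n:9][n:1][c:4](-c3cccc(NC(=O)CCc4onc(n4)Cc4ccc(cc4)NC(C)=O)c3)[cH:6]2)CC1`. Carbon C6 forms a new bond to N7, and carbon C4 forms a new bond to N1. The drawing shows a cycloaddition of an azide to a terminal alkyne that gives the 1,4-triazole.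

What should this cost? The forecaster had the drawings, the bonds that change, the method and what was asked, and no number. The forecaster reasoned that the azide would have to bend at N9. It expected the alkyne to bend at C4 and C6 as well. The forecaster thought the alkyne would not be strongly activated. It judged that the aryl ring and the alkyl group on the azide would bring too little polarisation to ease the climb.

Which forming bond should be the shorter? The forecaster mistakenly reasoned that N1 would carry more of the negative charge and the larger orbital lobe, though in an alkyl azide the substituted nitrogen, here N7, is the more negative end and has the larger HOMO lobe. It expected C4-N1 to be the shorter bond at the transition state. The forecaster thought the aryl group on C4 would work against this, and it thought the cyclohexyl group on N7 would partly offset that. The forecaster concluded that the gap would be narrowed and would keep its direction. The origin of the geometries and energies is a neural network potential named OrbMol v2. The potential approximates ωB97M-V/def2-TZVPD. Geometries and energies both carry a correction from a small network trained on similar steps at the potential's target DFT level.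

What do the forming bonds look like at the saddle point? The optimised structure has 2.13 Å for C6-N7 and 2.13 Å for C4-N1 in the transition state. The forecast of 2.18 Å for C6-N7 turned out 0.05 Å too long. On the bond to the terminal nitrogen, the guess of 2.10 Å for C4-N1 proved 0.03 Å too short.

How far have the bonds changed there? Wiberg bond orders and charges were taken from GFN2-xTB. The transition state has a C6-N7 bond order of 0.26 at the transition state and a C4-N1 bond order of 0.27. Inside the alkyne and the azide, the structure has a C6-C4 bond order of 2.52, an N7-N9 bond order of 1.49 and an N9-N1 bond order of 2.04.

How large is the barrier, and where does the step end? Numbers mean gas-phase electronic energy, counted from the partners' complex. The calculation gives an activation barrier of 24.2 kcal/mol. The blind forecast of 23.0 kcal/mol for the barrier was 1.2 kcal/mol too low. For the product side, the calculation shows an energy change of -70.4 kcal/mol from one end of the path to the other. Only one starting arrangement and conformer of the partners was followed.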